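Look at what sits on the reacting atoms in this scheme: a substituted benzene ring on the nitrile carbon of one molecule, and a chlorine on one alkyne carbon of the other: `COCc1cccc([C:8]#[N+:9][S-:7])c1.Cl[C:2]#[CH:1]>>COCc1cccc(-[c:8]2[n:9][s:7][cH:1][c:2]2Cl)c1`. The step drawn here, read from left to right, is a 1,3-dipolar cycloaddition of a nitrile sulfide to an alkyne.

The nitrile sulfide is a chain of three atoms, C8, N9 and S7. C8 is joined to N9 by a triple bond, N9 carries a formal positive charge, and S7, at the end of the chain, carries a formal negative charge. C8 bears no hydrogen; its other neighbour is a carbon of the benzene ring. On that ring a methoxymethyl group stands meta to the carbon bonded to C8: a methylene joined to the ring, then an oxygen, then a methyl group. This group has no bond to a reacting atom and is the same on both sides of the scheme.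

The alkyne has two carbons, C1 and C2, joined by a triple bond. C2 bears the chlorine and C1 bears the hydrogen. Two bonds form: C8-C2 and S7-C1. The labels fix which end meets which: C8 bonds to the chlorine-bearing carbon, S7 to the hydrogen-bearing one. C8-N9 and C2-C1 are triple as drawn on the left; on the right each is a bond within the new ring and is no longer triple. Nothing leaves, and every atom of both molecules ends up in the one product.

The product has a new five-membered ring with nitrogen and sulfur side by side and no formal charges; the chlorine stands on the ring carbon next to the aryl-bearing C8, the hydrogen on the ring carbon next to sulfur.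

Both barriers are electronic energies in the gas phase, counted from the separated molecules, on geometries from B3LYP-D3(BJ)/def2-SVP. This step's barrier is 7.7 kcal/mol at B3LYP-D3(BJ)/def2-SVP and 10.3 kcal/mol at B3LYP-D3(BJ)/def2-TZVP: it moves by +2.6 kcal/mol. The class's own record, 322 steps computed alike: a median move of +2.3 kcal/mol, eight of ten from +1.8 kcal/mol to +3.4 kcal/mol: this step lies inside that span. A next step of this class computed alike: its barrier at B3LYP-D3(BJ)/def2-SVP plus the class's median, give or take 1.1 kcal/mol, is what to expect at B3LYP-D3(BJ)/def2-TZVP: it held in eight of ten or more of these steps. On this step itself 7.7 kcal/mol with the median added gives 10.0 kcal/mol, 0.3 kcal/mol from the 10.3 kcal/mol at B3LYP-D3(BJ)/def2-TZVP: within that allowance; taken as it is, the barrier at B3LYP-D3(BJ)/def2-SVP misses that at B3LYP-D3(BJ)/def2-TZVP by 2.6 kcal/mol; this step is one of the 322 steps counted.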